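Two bonds have to be made and none broken in `[F:5][C:2][F:4].CC(C)(OC(F)(F)F)[C:6]#[CH:1]>>CC(C)(OC(F)(F)F)[C:6]1=[CH:1][C@@:2]1([F:5])[F:4]`: C2-C1 and C2-C6. The step drawn here, read from left to right, is an addition of a singlet carbene to an alkyne (a cyclopropene forms). The carbene is `[F:5][C:2][F:4]`, with C2 carrying F4 and F5 and bearing no charge as drawn. The alkyne is `CC(C)(OC(F)(F)F)[C:6]#[CH:1]`. Its triple bond joins C1 and C6. C1 is the terminal carbon and bears one hydrogen. C6 bears a carbon that holds two methyl groups and an oxygen, and that oxygen carries a trifluoromethyl group. C2 has to bond to both ends of the triple bond. The product is `CC(C)(OC(F)(F)F)[C:6]1=[CH:1][C@@:2]1([F:5])[F:4]`, and what is new in it is a three-membered ring of C1, C2 and C6. In that ring C1-C6 is a double bond, C2 bears F4 and F5, C1 bears its hydrogen, and C6 bears the carbon with the two methyl groups and the oxygen. Both barriers are electronic energies in the gas phase, counted from the separated molecules, on geometries from B3LYP-D3(BJ)/def2-SVP. 5.1 kcal/mol at B3LYP-D3(BJ)/def2-SVP, 11.9 kcal/mol at ωB97M-V/def2-TZVP: this step's barrier moves by +6.8 kcal/mol between the two. In its class, 82 steps computed alike, the same change comes to +6.8 kcal/mol in the median and to between +5.7 kcal/mol and +7.5 kcal/mol in eight of ten: this step lies inside that span. Take the barrier at B3LYP-D3(BJ)/def2-SVP of a next step computed alike and add the median of its class; the barrier at ωB97M-V/def2-TZVP should lie within 1.1 kcal/mol of that: in the class itself that held for eight of ten or more of the steps. Taken as it is, this step's barrier at B3LYP-D3(BJ)/def2-SVP misses the one at ωB97M-V/def2-TZVP by 6.8 kcal/mol; the class's median added gives a sum of 11.9 kcal/mol, 0.0 kcal/mol away: within the allowance. This step is one of the 82 steps counted.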